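Across the reaction `CC(C)=[C:9]=[O:2].O=[C:6]=[CH:4]Br>>CC(C)=[C:9]1[O:2][C:6](=O)[C@H:4]1Br`, two new bonds have to be made, C4-C9 and C6-O2, and two double bonds have to be spent: C4-C6 drops to a single bond and C9-O2 drops to a single bond. Start with the dimethylketene `CC(C)=[C:9]=[O:2]`. Its central carbon C9 carries two double bonds, one to the carbon with the two methyl groups and one to O2. The product keeps the double bond to the dimethyl-substituted carbon, which stands outside the ring as drawn, and the bond from C9 to O2 is the one that changes. The bromoketene `O=[C:6]=[CH:4]Br` reacts the other way round. Its central carbon C6 carries double bonds to its own oxygen and to C4, which bears the hydrogen and the bromine. The carbon-oxygen double bond at C6 stays as the carbonyl group of the product, and the bond from C6 to C4 is the one that changes. Thus one molecule reacts through its carbon-oxygen double bond and the other through its carbon-carbon double bond. The new bond C4-C9 joins the central carbon of the dimethylketene to the bromine-bearing carbon, and the new bond C6-O2 joins the oxygen of the dimethylketene to the central carbon of the bromoketene. Walking round the product `CC(C)=[C:9]1[O:2][C:6](=O)[C@H:4]1Br` gives C9, O2, C6, C4 and back to C9: a four-membered ring, a lactone with O2 as its ring oxygen. No atom is lost. The hydrogen and the bromine stay on C4, which now has four different neighbours and is drawn with one configuration. Both reactants are neutral, and the product as drawn bears no formal charge. How high does the barrier to these four bond changes stand?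

No structure was relaxed in a solvent: each number there rests on single points at the gas-phase geometries and is set against the gas phase; energies are electronic, at B3LYP-D3(BJ)/def2-SVP, the barrier counted from the complex of the two partners; 0.5 kcal/mol or less counts as about the same. The calculation gives this step a barrier of 24.6 kcal/mol in the gas phase. In acetonitrile the conductor-like model lowers the barrier by 0.8 kcal/mol and SMD lowers it by 1.3 kcal/mol. In toluene the conductor-like model lowers the barrier by 0.4 kcal/mol and SMD lowers it by 1.0 kcal/mol: the first counts as about the same as in the gas phase. Acetonitrile and toluene leave the barrier about where the other does, 0.4 kcal/mol apart, both in the conductor-like model. The charges are IAO charges. The labelled atoms as drawn are C9 and O2 of the dimethylketene and C4 and C6 of the bromoketene: C4-C9 forms, C6-O2 forms, C4-C6 drops to a single bond and C9-O2 drops to a single bond. At the transition state the labelled atoms bear about as much charge, signs aside, as at the reactant end of the path. In every 100 steps computed alike whose labelled atoms bear about as much charge, signs aside, at the transition state, acetonitrile in the conductor-like model lowers the barrier in 48, raises it in 17 and leaves it about the same in 35: this step belongs to the 48 with the lower barrier; in SMD acetonitrile lowers this step's barrier.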